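I start with the drawn structures. The dipole `[CH2:5]=[O+:7][O-:9]` is three atoms long: a methylene carbon C5, a central oxygen O7 with a formal positive charge, a terminal oxygen O9 with a formal negative charge. The alkene `O=[N+]([O-])/[CH:3]=[CH:8]/C1CC1` has a nitro group on C3 and a cyclopropyl ring on C8. The product `O=[N+]([O-])[C@@H:3]1[O:9][O:7][CH2:5][C@H:8]1C1CC1` is a five-membered ring with an oxygen-oxygen bond in it. I list the changes. C5-C8 forms. O9-C3 forms. C5-O7 drops to a single bond. C8-C3 drops to a single bond. The shape of the transition state is exo.

How high is the climb? The forecaster reasoned that the negatively charged terminal oxygen should seek the nitro-bearing carbon, mistaking that carbon for the alkene's electrophilic end, which is in fact the cyclopropyl-bearing C8. On that mistaken premise, it reasoned that the methylene carbon should suit the cyclopropyl-bearing carbon. The forecaster pictured a high-energy dipole meeting an electron-poor alkene, so that the barrier should be small but positive. For the reaction energy, the forecaster argued that trading two pi systems for two sigma bonds should release a great deal of energy, and that the lost conjugation with the nitro group should temper the gain slightly.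

I fix my convention before any number: what follows is electronic energy at ωB97M-V/def2-TZVP on geometries from B3LYP-D3(BJ)/def2-SVP in the gas phase wherever nothing else is named, with each barrier counted from the separated molecules. With that settled, the saddle point has a barrier of -3.2 kcal/mol in electronic energy above the separated molecules at ωB97M-V/def2-TZVP//B3LYP-D3(BJ)/def2-SVP in the gas phase. On the climb, the blind forecast of 7.0 kcal/mol for the barrier in electronic energy above the separated molecules at ωB97M-V/def2-TZVP//B3LYP-D3(BJ)/def2-SVP in the gas phase was 10.2 kcal/mol too high. The product side comes next, with a reaction energy in electronic energy between the separate, relaxed molecules of the two sides at ωB97M-V/def2-TZVP//B3LYP-D3(BJ)/def2-SVP in the gas phase that comes to -68.9 kcal/mol. The blind forecast of -57.0 kcal/mol for the reaction energy in electronic energy between the separate, relaxed molecules of the two sides at ωB97M-V/def2-TZVP//B3LYP-D3(BJ)/def2-SVP in the gas phase was 11.9 kcal/mol too high.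

One saddle point, several barriers. I walk through the kinds of energy. With the vibrational ground level included I get a barrier of -1.4 kcal/mol in electronic energy with zero-point energy above the separated molecules at ωB97M-V/def2-TZVP//B3LYP-D3(BJ)/def2-SVP in the gas phase. The thermal step leads to a barrier of -2.2 kcal/mol in enthalpy above the separated molecules at ωB97M-V/def2-TZVP//B3LYP-D3(BJ)/def2-SVP in the gas phase. The free energy of activation is the free energy of the saddle point minus that of the starting molecules, at a stated temperature and standard state. For this step it is a barrier of 11.2 kcal/mol in free energy (harmonic, 1 atm) above the separated molecules at ωB97M-V/def2-TZVP//B3LYP-D3(BJ)/def2-SVP in the gas phase. As a shift, going from electronic energy to free energy (harmonic, 1 atm) at B3LYP-D3(BJ)/def2-SVP in the gas phase raises the barrier, counted from the separated molecules, by 14.4 kcal/mol. Treating the low modes differently, I find a barrier of 11.4 kcal/mol in free energy (low modes after Grimme, 1 atm) above the separated molecules at ωB97M-V/def2-TZVP//B3LYP-D3(BJ)/def2-SVP in the gas phase. I change the standard state and arrive at a barrier of 9.3 kcal/mol in free energy (harmonic, 1 M) above the separated molecules at ωB97M-V/def2-TZVP//B3LYP-D3(BJ)/def2-SVP in the gas phase. Both changes at once leave a barrier of 9.5 kcal/mol in free energy (low modes after Grimme, 1 M) above the separated molecules at ωB97M-V/def2-TZVP//B3LYP-D3(BJ)/def2-SVP in the gas phase.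

Now I keep the geometries and swap the level. Side by side, with the saddle point and the minima on both sides kept as optimised at B3LYP-D3(BJ)/def2-SVP, the barrier in electronic energy above the separated molecules in the gas phase comes to -7.2 kcal/mol at B3LYP-D3(BJ)/def2-SVP, -8.1 kcal/mol at PBE0-D3(BJ)/def2-SVP, -0.6 kcal/mol at ωB97X-D/def2-TZVP and -3.2 kcal/mol at ωB97M-V/def2-TZVP. Against the geometry's own level, in electronic energy in the gas phase, the change from B3LYP-D3(BJ)/def2-SVP to PBE0-D3(BJ)/def2-SVP//B3LYP-D3(BJ)/def2-SVP moves the barrier, counted from the separated molecules, by 0.9 kcal/mol, which counts as about the same. For the other functional, in electronic energy in the gas phase, the change from B3LYP-D3(BJ)/def2-SVP to ωB97X-D/def2-TZVP//B3LYP-D3(BJ)/def2-SVP raises the barrier, counted from the separated molecules, by 6.6 kcal/mol.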